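`N#CC[S@:8]([S:2][CH3:4])=[O:5]>>[CH2:4]=[S:2].N#CC[S:8][OH:5]`

`N#C[S@:8]([S:2][CH3:4])=[O:5]>>[CH2:4]=[S:2].N#C[S:8][OH:5]`

Read from left to right, both reactions drawn here are of one class: each is a syn elimination of a thiosulfinate over five centres, giving a thiocarbonyl compound and a sulfenic acid.

What stays the same in the cyanomethyl member and the cyano member is the reacting core. Each reactant is a thiosulfinate in which the sulfinyl sulfur S8 carries the oxygen O5 and is joined to S2, and S2 carries a methyl group whose carbon is C4. In each reaction the H4-O5 bond forms, while the H4-C4 bond and the S2-S8 bond break. C4-S2 rises to a double bond, and S8-O5 drops to a single bond. The one group that is changed sits directly on S8, an atom of a breaking bond: a cyanomethyl group, joined through its methylene carbon, in the cyanomethyl member, and a cyano group, joined through its carbon, in the cyano member. The products of each reaction are thioformaldehyde, built from C4 and S2, and a sulfenic acid in which S8 bears the changed group and O5 bears the former H4.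

Both kinds of energy are computed on one set of geometries, optimised at B3LYP-D3(BJ)/def2-SVP, with the harmonic frequencies from there; a barrier means, for both members, the height above the reactant at its lowest located minimum; gaps of 1.0 kcal/mol or less are left uncalled; all barriers here come from one level, B3LYP-D3(BJ)/def2-SVP, in the gas phase; for the free energies every molecule counts as an ideal gas at 1 atm and 298.15 K.

In electronic energy, the cyanomethyl member has a barrier of 18.9 kcal/mol and the cyano member one of 15.8 kcal/mol: the two lie 3.1 kcal/mol apart, and the cyano member has the lower barrier.

The barriers in free energy are 15.5 kcal/mol for the cyanomethyl member and 13.2 kcal/mol for the cyano member; between the two lies a gap of 2.3 kcal/mol, the cyano member being the lower.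

Between electronic energy and free energy the two barriers move by -3.4 kcal/mol (the cyanomethyl member) and -2.6 kcal/mol (the cyano member): the gap (the cyano member's barrier less the cyanomethyl member's) goes from -3.1 kcal/mol to -2.3 kcal/mol and so moves by 0.8 kcal/mol.

For the 64 pairs counted in this class, which 51 reactions make up, a gap moves by 0.4 kcal/mol in the median where a barrier moves by 3.3 kcal/mol (sizes alone), and by 0.7 kcal/mol or less in eight pairs of ten; where the gap is called in electronic energy, in 32 pairs, the order holds in free energy in 23, turns in none and is too close to call in 9; this pair is among those counted.

Should a further pair of this class come up, the gap in free energy is estimated as the gap in electronic energy, plus or minus 0.7 kcal/mol in eight cases of ten; the barriers themselves move at least twice as far: 3.3 kcal/mol in the median against 0.4 kcal/mol; what is counted is what the change of the kind of energy does to a pair's gap, not the error of the harmonic treatment.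

For this pair the gap's move is 0.8 kcal/mol: beyond the 0.7 kcal/mol that covers eight cases of ten; the cyano member has the lower barrier in electronic energy and in free energy alike: the order holds.

How often such an estimate holds was counted on some computed cases of the class; for further cases it may hold less often.

A basis as small as def2-SVP describes oxidised sulfur poorly. Outside that comparison, on the same geometries, the more reliable ωB97M-V/def2-TZVP gives electronic barriers of 29.5 kcal/mol for the cyanomethyl member and 28.7 kcal/mol for the cyano member. By those values the two barriers are too close to rank. In free energy, by the same corrections as above, they become 26.1 kcal/mol for the cyanomethyl member and 26.1 kcal/mol for the cyano member, so there the two barriers are too close to rank.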